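What does this step make and break, atom by atom, and what can I carry from it to a further step of its kind?

Start with the groups on the reacting atoms, taking the left side one molecule at a time. In `C[C:6]#[N+:7][O-:2]` a methyl group sits on C6; C6 is triply bonded to N7, which carries the positive formal charge, and N7 is joined to O2, which carries the negative one. In `c1coc([C:1]#[N:5])n1` the cyano group, C1 triply bonded to N5, sits on an oxazole ring, at the ring carbon that stands between the ring oxygen and the ring nitrogen. The right side is a single molecule, `C[c:6]1[n:7][o:2][c:1](-c2ncco2)[n:5]1`. The step drawn here, read from left to right, is a 1,3-dipolar cycloaddition of a nitrile oxide to a nitrile.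

Two bonds are new on the product side: C6-N5 joins the carbon of the dipole to the cyano nitrogen, and O2-C1 joins its oxygen to the cyano carbon. These close a five-membered ring of C6, N7, O2, C1 and N5. C6-N7 and N5-C1, both triple on the left, are ring bonds on the right and no longer triple. No drawn bond is lost outright. In the product the methyl group stands on C6 and the oxazole ring on C1, and the formal charges on N7 and O2 are gone.

One set of geometries, optimised at B3LYP-D3(BJ)/def2-SVP, serves both levels; each reaction energy is taken between the separate, relaxed molecules of the two sides; the energies are electronic, in the gas phase. This step's reaction energy reads -57.4 kcal/mol at B3LYP-D3(BJ)/def2-SVP and -62.1 kcal/mol at ωB97M-V/def2-TZVP; that is a shift of -4.7 kcal/mol. In this class, with 66 steps counted, the same change of level shifts the reaction energy by -4.7 kcal/mol in the median, by -5.3 kcal/mol to -3.6 kcal/mol in eight of ten; this step is among those counted and lies inside that span. With a further step of this class in hand, the class's rule gives its reaction energy at ωB97M-V/def2-TZVP as the one at B3LYP-D3(BJ)/def2-SVP less 4.7 kcal/mol, with a margin of 1.1 kcal/mol (how far the span above reaches from its median); it is the shift's spread that the margin measures: how near either level comes to the true value is another matter. On this step -57.4 kcal/mol less 4.7 kcal/mol gives -62.1 kcal/mol, which is the value computed at ωB97M-V/def2-TZVP to the tenth.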